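The forecaster could see the structures, the bonds that change, the level, the medium and what was asked. It could see no number of the calculation.

The step as drawn is `CN(C)[C@@H]1[C@@H](C=O)[C@H:6]2[CH:1]=[N:5][C@:9]1(C)[N:4]=[N:7]2>>CN(C)[C@@H]1[C@@H](C=O)[CH:6]=[CH:1][N:5]=[C:9]1C.[N:7]#[N:4]`.

As drawn, from left to right, this step is a retro-Diels-Alder loss of dinitrogen from the bicyclic adduct of an azine and an alkene.

What do the structures show? A six-membered ring runs through C9, N5, C1, C6 and two saturated carbons, one bearing the dimethylamino group and the other the aldehyde group. C1 and N5 share a double bond, and C9 carries a methyl group. A bridge of two doubly bonded nitrogen atoms, N4 and N7, spans C9 and C6. Read from the drawing, C9-N4 and N7-C6 break, and N4 and N7 leave as dinitrogen. In the ring, C6-C1 rises to a double bond, C9-N5 rises to a double bond, and C1-N5 drops to a single bond.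

What would one foresee from this alone? The forecaster reasoned that C9-N4 should stretch the more readily of the two breaking bonds, since the methyl group and the adjacent nitrogen would stabilise the character developing at C9. It expected N7-C6 to stretch somewhat less, with the double bond growing between C6 and C1 as N7 departs. The forecaster guessed a value for each distance at the saddle point. The forecaster argued that the departure of so stable a molecule should make the step strongly exergonic. It concluded that the transition state should be early. The forecaster also guessed a figure for the barrier.

How high is the barrier, and how much lies between the two sides? Energies are given in free energy (low modes after Grimme, 1 M) at ωB97M-V/def2-TZVP//B3LYP-D3(BJ)/def2-SVP in the gas phase, unless something else is named, and a barrier is counted from the reactant at its lowest located minimum. For the step as a whole, the calculation has a -48.9 kcal/mol reaction energy in free energy (low modes after Grimme, 1 M) between the separate, relaxed molecules of the two sides at ωB97M-V/def2-TZVP//B3LYP-D3(BJ)/def2-SVP in the gas phase. The climb to the saddle point comes out as a barrier in free energy (low modes after Grimme, 1 M) above the reactant at its lowest located minimum at ωB97M-V/def2-TZVP//B3LYP-D3(BJ)/def2-SVP in the gas phase that comes to 9.2 kcal/mol. The blind forecast of 25.0 kcal/mol for the barrier in free energy (low modes after Grimme, 1 M) above the reactant at its lowest located minimum at ωB97M-V/def2-TZVP//B3LYP-D3(BJ)/def2-SVP in the gas phase lies 15.8 kcal/mol over the calculated value.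

How far does the bond at C9 stretch? The computed path has a C9-N4 distance of 1.51 Å at the reactant end of the path and a C9-N4 distance of 1.80 Å at the transition state. The forecast of 2.05 Å for C9-N4 is 0.25 Å longer than the calculated value.

What of the bond at C6? Here the optimised structures have an N7-C6 distance of 1.51 Å at the reactant end of the path and an N7-C6 distance of 1.85 Å at the transition state. The forecast of 1.90 Å for N7-C6 is 0.05 Å longer than the calculated value and counts as a hit. Side by side, N7-C6 at the transition state, 1.85 Å, is longer than C9-N4, 1.80 Å.

What is the character of the saddle point? Bond orders are Wiberg bond orders in the IAO basis and charges are IAO charges, at B3LYP-D3(BJ)/def2-SVP. Between the two ends of the reaction, the path has a single stage. The two breaking bonds show C9-N4 with a bond order of 0.57 at the transition state and N7-C6 with a bond order of 0.57. On the ring, the calculation has C9-N5 with a bond order of 1.23, C6-C1 with a bond order of 1.23 and C1-N5 with a bond order of 1.61. The departing pair of nitrogen atoms has N4-N7 with a bond order of 2.33.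

How far have the breaking bonds come? C9-N4 stands at 38% of its change in bond order, and N7-C6 stands at 40% of its change in bond order. N7-C6 and C9-N4 are about equally far along at the transition state. The two breaking bonds have made 39% of their change in bond order on average at the transition state. The blind forecast that the transition state would be early holds: the saddle point is early.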